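`O=[C:4]=[CH:9]Br.COC[CH:5]=[O:6]>>COC[C@H:5]1[C@H:9](Br)[C:4](=O)[O:6]1`

`O=[C:4]=[CH:9]Br.C[CH:5]=[O:6]>>C[C@@H:5]1[C@@H:9](Br)[C:4](=O)[O:6]1`

Read from left to right, both reactions drawn here are of one class: each is a [2+2] cycloaddition of a ketene with a carbonyl compound to a beta-lactone.

The ketene partner is the same in both reactions: bromoketene, `O=[C:4]=[CH:9]Br`, whose central carbon C4 is doubly bonded to its oxygen and to C9, and whose C9 carries the bromine and one hydrogen. The aldehyde in each reaction reacts through its carbonyl carbon C5 and its carbonyl oxygen O6. In each reaction two bonds form, C9-C5 and C4-O6; C9-C4 drops to a single bond and C5-O6 drops to a single bond. The aldehyde of the methoxymethyl member is methoxyacetaldehyde, `COC[CH:5]=[O:6]`; that of the methyl member is acetaldehyde, `C[CH:5]=[O:6]`. The one group that is changed, methoxymethyl against methyl, stands directly on C5, an atom that gains a bond. Each product, `COC[C@@H:5]1[O:6][C:4](=O)[C@H:9]1Br` and `C[C@H:5]1[O:6][C:4](=O)[C@@H:9]1Br`, is a four-membered lactone. In that ring, C4 is the carbonyl carbon, C9 carries the bromine and C5 carries the changed group.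

No structure is optimised anew for either level: the geometries are those of B3LYP-D3(BJ)/def2-SVP; at 1.0 kcal/mol or less a gap counts as too close to call; either member's barrier starts from the separated molecules; the barriers are given in electronic energy, in the gas phase.

The barriers at M06-2X/def2-TZVP are 18.1 kcal/mol for the methoxymethyl member and 19.1 kcal/mol for the methyl member, a gap of 1.0 kcal/mol: too close to call.

At ωB97M-V/def2-TZVP, the methoxymethyl member has a barrier of 17.1 kcal/mol and the methyl member one of 18.3 kcal/mol, a gap of 1.2 kcal/mol with the methoxymethyl member as the lower.

The change from M06-2X/def2-TZVP to ωB97M-V/def2-TZVP moves the methoxymethyl member's barrier by -1.0 kcal/mol and the methyl member's by -0.8 kcal/mol; taken as the methyl member's barrier less the methoxymethyl member's, the gap is +1.0 kcal/mol at M06-2X/def2-TZVP and +1.2 kcal/mol at ωB97M-V/def2-TZVP, a move of 0.2 kcal/mol.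

Over 461 counted pairs, made of 357 reactions of this class, 1.0 kcal/mol is the median size of a barrier's move and 0.2 kcal/mol that of a gap's; eight of ten gaps move by 0.6 kcal/mol or less; where the gap is called at M06-2X/def2-TZVP, in 335 pairs, the order holds at ωB97M-V/def2-TZVP in 322, turns in none and is too close to call in 13; this pair is one of those counted.

As for a further pair of this class, what the gap is at M06-2X/def2-TZVP serves as the estimate at ωB97M-V/def2-TZVP, and eight of ten stay within 0.6 kcal/mol of that; a single barrier is another matter: its median move, 1.0 kcal/mol, is at least twice the gap's, 0.2 kcal/mol; the 0.6 kcal/mol comes from the spread of the gaps' moves and says nothing of the error of either level.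

This pair's own move of the gap, 0.2 kcal/mol, lies within the 0.6 kcal/mol that covers eight cases of ten; and an order that cannot be called at M06-2X/def2-TZVP is called at ωB97M-V/def2-TZVP: the lower barrier is the methoxymethyl member's.

How often such an estimate holds was counted on some computed cases of the class; for further cases it may hold less often.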